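Look at what is drawn: `O=[C:3]1[CH2:7][C@:5](c2ccccc2)(c2cccnc2)[O:4]1>>O=[C:3]=[O:4].c1ccc([C:5](c2cccnc2)=[CH2:7])cc1`. What sits on the reacting atoms? C5 carries a phenyl group and a pyridyl group, and it is also bonded to the ring oxygen O4 and to the methylene carbon C7. C3 is the carbonyl carbon, and it closes the ring through its bonds to O4 and C7. Count the ring in the reactant, `O=C1C[C@](c2ccccc2)(c2cccnc2)O1`: it is four-membered.

As drawn, from left to right, this step is a loss of carbon dioxide from a beta-lactone ([2+2] cycloreversion to an alkene).

What has to change? Two bonds break, C7-C3 and C5-O4. C7-C5 rises to a double bond, and O4-C3 rises to a double bond. C5 keeps both of its aromatic rings and stays joined to C7, which becomes the methylene end of the alkene `C=C(c1ccccc1)c1cccnc1`. C3 leaves with O4 and its carbonyl oxygen as `O=C=O`.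

So what is open? How high is the barrier of this step? From where do you count it? And what do you get if you keep the geometries and change the level?

Before any number, you need the convention: the level is ωB97M-V/def2-TZVP//B3LYP-D3(BJ)/def2-SVP in the gas phase and the energies are given in electronic energy, unless something else is named; a barrier is counted from the reactant at its lowest located minimum. In the calculation, this step has a 34.9 kcal/mol barrier in electronic energy above the reactant at its lowest located minimum at ωB97M-V/def2-TZVP//B3LYP-D3(BJ)/def2-SVP in the gas phase.

Now the starting point. Only one molecule stands on the left of the arrow, so you have one reactant to count from. The path also has a reactant end, and the minimum there is a starting point of its own. Counting from that point, you find a 34.9 kcal/mol barrier in electronic energy above the minimum at the reactant end of the path at ωB97M-V/def2-TZVP//B3LYP-D3(BJ)/def2-SVP in the gas phase.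

Next, the level. Hold the geometries as they are and look at the same saddle point through several methods. What does each one give? The barrier in electronic energy above the reactant at its lowest located minimum in the gas phase, always with the saddle point and the minima on both sides as optimised at B3LYP-D3(BJ)/def2-SVP, comes to 27.5 kcal/mol at B3LYP-D3(BJ)/def2-SVP, 33.2 kcal/mol at PBE0-D3(BJ)/def2-SVP, 33.4 kcal/mol at ωB97X-D/def2-TZVP and 34.9 kcal/mol at ωB97M-V/def2-TZVP.

How far does each of two of these stand from the level of the geometries? Set against B3LYP-D3(BJ)/def2-SVP, PBE0-D3(BJ)/def2-SVP//B3LYP-D3(BJ)/def2-SVP raises the barrier, counted from the reactant at its lowest located minimum, by 5.7 kcal/mol, both in electronic energy in the gas phase. The second comparison runs the same way: set against B3LYP-D3(BJ)/def2-SVP, ωB97X-D/def2-TZVP//B3LYP-D3(BJ)/def2-SVP raises the barrier, counted from the reactant at its lowest located minimum, by 5.9 kcal/mol, both in electronic energy in the gas phase.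

Where does the step lead? The step has a reaction energy of -14.1 kcal/mol in electronic energy between the minima at the two ends of the path at ωB97M-V/def2-TZVP//B3LYP-D3(BJ)/def2-SVP in the gas phase. It also has a reaction energy of -17.4 kcal/mol in electronic energy between the minima at the two ends of the path at B3LYP-D3(BJ)/def2-SVP in the gas phase.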